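Exam question: in the step `C1C[N+:7]([O-:6])=[CH:1]C1.C1COC(C[C:3]#[CH:8])O1>>C1C[N:7]2[O:6][C:3](CC3OCCO3)=[CH:8][C@@H:1]2C1`, where does the transition state lie on the path, how high is the barrier, and what is the reaction energy?

The ring in which the bonds change has five atoms: C1, N7, O6, C3 and C8. C1, N7 and O6 come from `[O-:6][N+:7]1=[CH:1]CCC1`, where N7 bears the formal positive charge, O6 bears the formal negative charge, and C1 is doubly bonded to N7. N7 and C1 also belong to a five-membered ring closed by three methylene groups. C3 and C8 come from `[CH:8]#[C:3]CC1OCCO1`, where they share a triple bond. C8 is the terminal carbon and carries a hydrogen. C3 carries a methylene group that leads to another five-membered ring, one holding two oxygen atoms, and it keeps that group throughout the drawn step.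

The step drawn here, read from left to right, is a 1,3-dipolar cycloaddition of a nitrone to an alkyne.

Two bonds form: C1-C8 and O6-C3. O6 stays bonded to N7 and takes C3 as a new neighbour, while C1 stays bonded to N7 and takes C8, so a ring of N7, O6, C3, C8 and C1 closes. C1-N7 drops to a single bond. C3-C8, triple in the reactant, is drawn double in `[CH:8]1=[C:3](CC2OCCO2)[O:6][N:7]2CCC[C@@H:1]12`. N7 and O6 stand uncharged in that structure, and the new ring and the old one share N7 and C1.

For the energies, the level is B3LYP-D3(BJ)/def2-SVP in the gas phase, the energies are given in electronic energy and a barrier is counted from the complex of the two partners, unless something else is named. The bond orders are of Wiberg's kind, in the IAO basis. Start at the atom pairs of the new bonds, C1 with C8 and O6 with C3. 2% of the way along the stretch of the path in which the bonds change, the electronic energy at B3LYP-D3(BJ)/def2-SVP in the gas phase lies 10.4 kcal/mol above the complex of the two partners; C1-C8 measures 2.59 Å (bond order 0.06), O6-C3 measures 2.53 Å (0.06).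

Where does the transition state that closes C1-C8 and O6-C3 lie? 39% of the stretch of the path in which the bonds change lies before the transition state. How far have the changes in the bonds come there? Judged by how far the bond changes have come at the transition state, 32% on average (under 40% early, over 60% late), the transition state is early; the per cent of the stretch says where it lies on the way, which is another measure. How high is the barrier? The computed answer is a barrier that comes to 19.6 kcal/mol in electronic energy above the complex of the two partners at B3LYP-D3(BJ)/def2-SVP in the gas phase. Beside it stands a barrier that comes to 21.7 kcal/mol in electronic energy above the complex of the two partners at ωB97M-V/def2-TZVP//B3LYP-D3(BJ)/def2-SVP in the gas phase. Along the path the bonds change in one stage.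

C1-C8 and O6-C3 are again the bonds to read at the next point. 74% of the way along the stretch of the path in which the bonds change, the electronic energy at B3LYP-D3(BJ)/def2-SVP in the gas phase lies 3.1 kcal/mol below the complex of the two partners; C1-C8 measures 1.73 Å (bond order 0.85), O6-C3 measures 1.75 Å (0.73). At 74% of that stretch the path is not yet at its end: the energy there lies 33.9 kcal/mol above the minimum at the product end of the path. The calculation finds a reaction energy of -37.0 kcal/mol in electronic energy between the minima at the two ends of the path at B3LYP-D3(BJ)/def2-SVP in the gas phase.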